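`CC(C)[C:6]#[N+:3][CH2-:1].CN(C)[C:8]#[N:2]`

What is "the barrier" of this step, when one saddle point can be quoted as several numbers?

Two bonds have to be made, C6-C8 and C1-N2, in the step `CC(C)[C:6]#[N+:3][CH2-:1].CN(C)[C:8]#[N:2]>>CC(C)[C:6]1=[N:3][CH2:1][N:2]=[C:8]1N(C)C`. As drawn, no bond is lost outright. C6 and C1 are the outer atoms of the three-atom chain through N3, and C8 and N2 are the two atoms of the cyano group. C8-N2 is triple in the cyano group and double in the product, and C6-N3 also goes from triple to double. The isopropyl group stays on C6 and the dimethylamino group on C8. The product is drawn with a five-membered ring.

The step drawn here, read from left to right, is a 1,3-dipolar cycloaddition of a nitrile ylide to a cyano group.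

Now to your question, which splits in two. How high is the saddle point, in each kind of energy? And from which starting point does the count run?

Let us fix the setting, unless another is named: electronic energy, ωB97M-V/def2-TZVP//B3LYP-D3(BJ)/def2-SVP, the gas phase, with a barrier measured from the separated molecules. On this footing the saddle point carries a barrier of 7.3 kcal/mol at ωB97M-V/def2-TZVP//B3LYP-D3(BJ)/def2-SVP in the gas phase, in electronic energy, above the separated molecules.

Now we walk through the kinds of energy, one at a time. Zero-point energy comes in next, and the calculation gives a barrier of 8.7 kcal/mol at ωB97M-V/def2-TZVP//B3LYP-D3(BJ)/def2-SVP in the gas phase, in electronic energy with zero-point energy, above the separated molecules.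

The enthalpy of activation is the heat content of the transition state minus that of the reactants, at constant pressure. For this step the enthalpy comes out as a barrier of 8.1 kcal/mol at ωB97M-V/def2-TZVP//B3LYP-D3(BJ)/def2-SVP in the gas phase, in enthalpy, above the separated molecules.

Then comes free energy, and the harmonic treatment yields a barrier of 21.7 kcal/mol at ωB97M-V/def2-TZVP//B3LYP-D3(BJ)/def2-SVP in the gas phase, in free energy (harmonic, 1 atm), above the separated molecules. The treatment of the low modes is the next choice, and it yields a barrier of 22.2 kcal/mol at ωB97M-V/def2-TZVP//B3LYP-D3(BJ)/def2-SVP in the gas phase, in free energy (low modes after Grimme, 1 atm), above the separated molecules.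

The standard state is the last choice. With Grimme's low modes we have a barrier of 20.3 kcal/mol at ωB97M-V/def2-TZVP//B3LYP-D3(BJ)/def2-SVP in the gas phase, in free energy (low modes after Grimme, 1 M), above the separated molecules. With harmonic modes we have a barrier of 19.8 kcal/mol at ωB97M-V/def2-TZVP//B3LYP-D3(BJ)/def2-SVP in the gas phase, in free energy (harmonic, 1 M), above the separated molecules.

So far every count began at the separated molecules. The two partners also form a complex, and that minimum is a starting point of its own. The calculation places the saddle point at a barrier of 13.8 kcal/mol at ωB97M-V/def2-TZVP//B3LYP-D3(BJ)/def2-SVP in the gas phase, in electronic energy, above the complex of the two partners. The same minimum gives a barrier of 15.7 kcal/mol at ωB97M-V/def2-TZVP//B3LYP-D3(BJ)/def2-SVP in the gas phase, in free energy (low modes after Grimme, 1 atm), above the complex of the two partners.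

How far apart do the two starting points lie? Counted from the complex of the two partners the barrier in electronic energy at B3LYP-D3(BJ)/def2-SVP in the gas phase is 8.3 kcal/mol higher than counted from the separated molecules. The depth of the complex is no sharp number here: in a double-zeta basis close partners borrow each other's basis functions, and that lowers both the complex and the transition state by a few kcal/mol against the separated molecules.

Last comes the question of where the step leads.

The path ends with a reaction energy of -60.4 kcal/mol at B3LYP-D3(BJ)/def2-SVP in the gas phase, in electronic energy, between the minima at the two ends of the path.

The step has a reaction energy of -66.0 kcal/mol at ωB97M-V/def2-TZVP//B3LYP-D3(BJ)/def2-SVP in the gas phase, in electronic energy, between the minima at the two ends of the path.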